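Student: I have one saddle point for this step, so how far does its barrier differ from one level of theory to the next?

Tutor: Let us begin with the drawing, `CC/[CH:1]=[N+:2](/C)[O-:3].CC[C:9]#[CH:5]>>CC[C@H:1]1[N:2](C)[O:3][C:9](CC)=[CH:5]1`. In the first molecule, C1 carries an ethyl group and one hydrogen and is double-bonded to N2. N2 carries a methyl group and the formal positive charge, and O3, attached to N2, carries the formal negative charge. In the second molecule, C9 bears an ethyl group and is triple-bonded to C5, which bears one hydrogen. Reading across to the right, two bonds form: C1-C5 and O3-C9. C1, N2, O3, C9 and C5 then make up a ring of five atoms in the product, and C1-N2 drops to a single bond. The double bond of that ring joins C9 and C5.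

As drawn, from left to right, this step is a 1,3-dipolar cycloaddition of a nitrone to an alkyne.

At the saddle point, the reacting atoms form a ring of five atoms. That saddle point and the minima on both sides were optimised at B3LYP-D3(BJ)/def2-SVP, the geometry's own level, and every other level here is a single point on those structures.

So your question divides in three. What does going to another level do to the barrier? How high is the barrier at each level? And what does each level give for the whole step?

For the energies that come next, unless something else is named, barriers are counted from the separated molecules and given in electronic energy, in the gas phase, at B3LYP-D3(BJ)/def2-SVP.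

Now to the single points, taken one at a time. Going from B3LYP-D3(BJ)/def2-SVP to M06-2X/6-311+G(d,p)//B3LYP-D3(BJ)/def2-SVP, in electronic energy in the gas phase, raises the barrier, counted from the separated molecules, by 4.6 kcal/mol. The second single point keeps the basis set of the geometry's own level. For this one, going from B3LYP-D3(BJ)/def2-SVP to PBE0-D3(BJ)/def2-SVP//B3LYP-D3(BJ)/def2-SVP, in electronic energy in the gas phase, lowers the barrier, counted from the separated molecules, by 1.3 kcal/mol.

With the shifts in hand, we can turn to the barriers themselves, in the same order of levels. For this step, one set of structures, the saddle point and the minima on both sides as optimised at B3LYP-D3(BJ)/def2-SVP, gives a barrier in electronic energy above the separated molecules in the gas phase of 9.1 kcal/mol at B3LYP-D3(BJ)/def2-SVP, 13.7 kcal/mol at M06-2X/6-311+G(d,p) and 7.8 kcal/mol at PBE0-D3(BJ)/def2-SVP.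

Last come the two ends of the path, from the separate reactants to the finished ring. The geometry's own level gives a -50.3 kcal/mol reaction energy at B3LYP-D3(BJ)/def2-SVP in the gas phase, in electronic energy, between the separate, relaxed molecules of the two sides. The first single point gives a -49.3 kcal/mol reaction energy at M06-2X/6-311+G(d,p)//B3LYP-D3(BJ)/def2-SVP in the gas phase, in electronic energy, between the separate, relaxed molecules of the two sides. The second single point gives a -57.7 kcal/mol reaction energy at PBE0-D3(BJ)/def2-SVP//B3LYP-D3(BJ)/def2-SVP in the gas phase, in electronic energy, between the separate, relaxed molecules of the two sides.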